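The two partners are the imine `[H]/N=C\C` and the hydroxy-substituted formamide `O=CNO`, and the whole change, with labels on the reacting atoms, is `[H]/[N:2]=[CH:1]\C.O=[CH:8][NH:6]O>>C[C@@H:1]([NH:2][NH:6]O)[CH:8]=O`. In the imine, C1 carries a methyl group and a hydrogen and is doubly bonded to N2, which carries one hydrogen. In the formamide, C8 is the formyl carbon, bonded to its oxygen, to a hydrogen and to N6. N6 in turn carries a hydrogen and a hydroxyl group. In the product `C[C@H:1]([CH:8]=O)[NH:2][NH:6]O` the formyl group sits on C1, and N2 is joined to N6. Two bonds form, C1-C8 and N2-N6, and one bond breaks, N6-C8. C1-N2 drops to a single bond. The reacting atoms C1, N2, N6 and C8 form a ring of four atoms at the transition state.

From the structures alone, the forecaster reasoned that an exchange through such a ring should be costly. It reasoned that the conjugation of the amide would have to be given up, that a carbon-carbon bond would have to be made at a carbon that is itself electrophilic, and that orbital overlap in the ring should be poor. The forecaster thought that none of the substituents would offset this. On the sequence, the forecaster pictured the imine carbon reaching the carbonyl carbon at the outset, so that the new carbon-carbon bond should develop ahead of the loosening of the amide bond. It reasoned that beyond a single saddle point the carbon-carbon bond would be completed, and that only then would the remaining changes come, giving a path in two stages. The forecaster judged that the saddle point should be central, since one bond would be largely made there and another largely intact.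

To follow the path, conventions are needed: the level is B3LYP-D3(BJ)/def2-SVP in the gas phase and the energies are given in electronic energy, unless something else is named; a barrier is counted from the complex of the two partners; the charges are IAO charges and the bond orders are of Wiberg's kind, in the IAO basis. The place to begin is the reactant end, where the distances across the ring and the amide bond are the things to look at: at 1% of the stretch of the path in which the bonds change the electronic energy at B3LYP-D3(BJ)/def2-SVP in the gas phase is 26.6 kcal/mol above the complex of the two partners, with C1-C8 at 2.42 Å (bond order 0.03), N2-N6 at 2.39 Å (0.01), N6-C8 at 1.40 Å (1.10). What comes next is the top of the profile. The calculation finds a barrier of 71.3 kcal/mol in electronic energy above the complex of the two partners at B3LYP-D3(BJ)/def2-SVP in the gas phase, and beside it stands a barrier of 76.8 kcal/mol in electronic energy above the complex of the two partners at ωB97M-V/def2-TZVP//B3LYP-D3(BJ)/def2-SVP in the gas phase. On the height, the blind forecast of 45.0 kcal/mol for the barrier in electronic energy above the complex of the two partners at B3LYP-D3(BJ)/def2-SVP in the gas phase came out 26.3 kcal/mol too low. Where does this summit lie along the stretch? In the computed path the transition state lies at 37% of the stretch of the path in which the bonds change. The blind forecast that the transition state would be central holds: judged by how far the bond changes have come, the transition state is central. Which of the bonds around C8 is further on at that point? The bond orders say that at the transition state, N6-C8 is less advanced than C1-C8. The same question can be put to the whole path, where C1-C8 is half changed at 34% of the stretch of the path in which the bonds change, while N6-C8 is half changed at 55% of that stretch. As for the sequence of these two, the blind forecast that C1-C8 would change before N6-C8 along the path holds: along the path C1-C8 changes before N6-C8. Regarding the shape of the profile, the forecast that the path would run in two stages does not hold: along the path the bonds change in one stage. What remains is the product end, where the two new bonds and the gap between N6 and C8 are to be inspected: at 99% of the stretch of the path in which the bonds change the electronic energy at B3LYP-D3(BJ)/def2-SVP in the gas phase is 20.6 kcal/mol above the complex of the two partners, with C1-C8 at 1.55 Å (bond order 0.94), N2-N6 at 1.40 Å (1.05), N6-C8 at 2.21 Å (0.15).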